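Which bonds change in `C=[CH:5][N:2](N)[CH2:7][N:4](N)N>>N[N:2]=[CH2:7].C=[CH:5][N:4](N)N`, and how large is the barrier of this step?

N4-C5 has to be made, and N2-C5 and C7-N4 have to be broken. The class of this step gathers steps that start from one molecule, drawn from a public data set and recomputed at one level, in each of which, as here, a carbon-nitrogen bond forms, two carbon-nitrogen bonds break and a carbon-nitrogen single bond becomes a double bond. Membership goes by the changing bonds and by which of them share an atom, not by what else the molecule bears; the largest member has 10 non-hydrogen atoms.

Now the molecule itself. The reactant is an open chain, and C7 is its methylene carbon, joined by single bonds to the two nitrogens N2 and N4. N2 carries three groups: C7, an amino group and C5. C5 is the inner carbon of a vinyl group: it bears one hydrogen and a double bond to a terminal methylene carbon. N4 carries C7 and two amino groups. Neither N2 nor N4 bears a hydrogen, and each of the three amino groups is joined to its nitrogen by a nitrogen-nitrogen single bond. The step splits this one molecule into two. At the saddle point, N2, C7, N4 and C5 form a ring of four atoms. C7-N2 rises to a double bond. That product has C7 as a methylene end, and N2 now bears one amino group beside the double bond. In the other product the vinyl group stands on N4, which bears it along with two amino groups.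

B3LYP-D3(BJ)/def2-SVP, gas phase, for energies, geometries and harmonic frequencies alike; in this class one molecule passes through the saddle point, and both barriers count from the minimum at the reactant end of the path. At absolute zero the vibrations still hold energy, the zero-point energy; its change up to the saddle point corrects the electronic barrier. This step's barrier: 70.7 kcal/mol in electronic energy, 69.0 kcal/mol with zero-point energy; the correction is -1.7 kcal/mol. 156 of this class's steps give a median correction of -2.5 kcal/mol; their middle four fifths span -3.6 kcal/mol to -1.6 kcal/mol; the step told here lies inside that range. With 2.5 kcal/mol taken off, the electronic barrier met the barrier with zero-point energy within 1.1 kcal/mol in at least four of five counted steps; the same serves for a further step of the class. On this step the rule predicts 68.2 kcal/mol, the calculation finds 69.0 kcal/mol, 0.8 kcal/mol away, inside the margin.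

How often such an estimate holds was counted on some computed cases of the class; for further cases it may hold less often.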